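`C[Si](C)(C)[N:2]=[N+:6]=[N-:3].CC(=O)N[CH:8]=[CH2:9]`

Student: How high is the barrier when trimethylsilyl azide adds to N-vinylacetamide, and how does the number depend on the level that is named with it?

Tutor: Begin with the bonds. N2-C8 forms and N3-C9 forms; these are the two new bonds of the step. Now place the labels. In the azide `C[Si](C)(C)[N:2]=[N+:6]=[N-:3]`, N2 is the nitrogen that carries the trimethylsilyl group, N6 is the middle nitrogen with the formal positive charge, and N3 is the terminal nitrogen with the formal negative charge. In the alkene `CC(=O)N[CH:8]=[CH2:9]`, C8 is the carbon bonded to the amide nitrogen and C9 is the methylene end. The silylated nitrogen thus meets the substituted carbon, and the terminal nitrogen meets the methylene end. As drawn, C8-C9 drops to a single bond, and N2-N6 drops to a single bond as well. The product is `CC(=O)N[C@H:8]1[N:2]([Si](C)(C)C)[N:6]=[N:3][CH2:9]1`, a ring of three nitrogens and two carbons, in which C8 has become a stereocentre bearing the acetamido group. At the saddle point the reacting atoms N2, N6, N3, C9 and C8 form a ring of five atoms.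

That is all the drawing tells us. What does it cost to reach this saddle point, and what does the ring closure give back? For an energy we need a convention: the level is B3LYP-D3(BJ)/def2-SVP in the gas phase and the energies are given in electronic energy, unless something else is named; a barrier is counted from the separated molecules. On the geometries optimised there, the calculation finds a barrier in electronic energy above the separated molecules at B3LYP-D3(BJ)/def2-SVP in the gas phase that comes to 14.1 kcal/mol. For the whole step it comes with a -22.4 kcal/mol reaction energy in electronic energy between the separate, relaxed molecules of the two sides at B3LYP-D3(BJ)/def2-SVP in the gas phase.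

Now your second question. The structures are optimised once and then left untouched; only the energy is worked out anew on them. How does the barrier come out each time?

Take the change of basis set alone as the opening case: set against B3LYP-D3(BJ)/def2-SVP, B3LYP-D3(BJ)/def2-TZVP//B3LYP-D3(BJ)/def2-SVP raises the barrier, counted from the separated molecules, by 5.1 kcal/mol, both in electronic energy in the gas phase. The step as a whole then has a -15.2 kcal/mol reaction energy in electronic energy between the separate, relaxed molecules of the two sides at B3LYP-D3(BJ)/def2-TZVP//B3LYP-D3(BJ)/def2-SVP in the gas phase.

Next in line is the second hybrid with the same dispersion term: set against B3LYP-D3(BJ)/def2-SVP, PBE0-D3(BJ)/def2-TZVP//B3LYP-D3(BJ)/def2-SVP raises the barrier, counted from the separated molecules, by 4.1 kcal/mol, both in electronic energy in the gas phase. Its companion value is a -23.9 kcal/mol reaction energy in electronic energy between the separate, relaxed molecules of the two sides at PBE0-D3(BJ)/def2-TZVP//B3LYP-D3(BJ)/def2-SVP in the gas phase.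

Two range-separated levels remain. For one of them, set against B3LYP-D3(BJ)/def2-SVP, ωB97X-D/def2-TZVP//B3LYP-D3(BJ)/def2-SVP raises the barrier, counted from the separated molecules, by 9.2 kcal/mol, both in electronic energy in the gas phase, and the step shows a -22.3 kcal/mol reaction energy in electronic energy between the separate, relaxed molecules of the two sides at ωB97X-D/def2-TZVP//B3LYP-D3(BJ)/def2-SVP in the gas phase. For the other, set against B3LYP-D3(BJ)/def2-SVP, ωB97M-V/def2-TZVP//B3LYP-D3(BJ)/def2-SVP raises the barrier, counted from the separated molecules, by 6.7 kcal/mol, both in electronic energy in the gas phase, beside a -25.4 kcal/mol reaction energy in electronic energy between the separate, relaxed molecules of the two sides at ωB97M-V/def2-TZVP//B3LYP-D3(BJ)/def2-SVP in the gas phase.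

When you quote a barrier for this step, quote its level too; side by side, with the saddle point and the minima on both sides kept as optimised at B3LYP-D3(BJ)/def2-SVP, the barrier in electronic energy above the separated molecules in the gas phase comes to 14.1 kcal/mol at B3LYP-D3(BJ)/def2-SVP, 19.2 kcal/mol at B3LYP-D3(BJ)/def2-TZVP, 18.2 kcal/mol at PBE0-D3(BJ)/def2-TZVP, 20.7 kcal/mol at ωB97M-V/def2-TZVP and 23.3 kcal/mol at ωB97X-D/def2-TZVP.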